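How does this hydroxyphenyl diene rearrange, and how high is the barrier it has to pass?

Start with the ring of six reacting atoms at the transition state, and take the reaction as drawn: `Oc1ccc([C@H:3]([CH2:7][CH:8]=[CH2:6])[CH:2]=[CH2:4])cc1>>Oc1ccc(/[CH:3]=[CH:2]\[CH2:4][CH2:6][CH:8]=[CH2:7])cc1`. That ring is a chair, and it runs through C4, C2, C3, C7, C8 and C6, closing between C6 and C4.

Now read the reactant. C3 is a stereocentre that carries one hydrogen and three groups: the para-hydroxyphenyl ring, a vinyl group made of C2 and C4, and an allyl group made of C7, C8 and C6. Walk along the carbons. C4 is a methylene end, double-bonded to C2; C2 is joined to C3, C3 to C7 and C7 to C8; and C8 is double-bonded to C6, the second methylene end. So the reactant holds a chain of six carbons with a double bond at each end, and C7-C3 stands in the exact middle of it. This is the pattern of a Cope rearrangement.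

Then follow the electron pairs, three of them, round the ring at the transition state. C6-C4 forms and C7-C3 breaks. C8-C7 rises to a double bond, and so does C3-C2. C6-C8 drops to a single bond, and so does C2-C4. The hydroxyl group and the aryl ring carry no bond that changes.

The product is again a diene, but its carbons are connected differently. C3 carries the aryl ring and is double-bonded to C2; C2 is joined to C4, C4 to C6 and C6 to C8; and C8 is double-bonded to C7, now the methylene end. In the reactant neither double bond touches the aryl ring, whereas in the product C3-C2 stands directly on it. The stereocentre of the reactant has no counterpart in the product.

How high is the saddle point on this path?

No structure was relaxed in a solvent: each number there rests on single points at the gas-phase geometries and is set against the gas phase; energies are electronic, at B3LYP-D3(BJ)/def2-SVP, the barrier counted from the minimum at the reactant end of the path; 0.5 kcal/mol or less counts as about the same. The calculation finds a barrier of 31.5 kcal/mol in the gas phase for the chair transition state. For acetonitrile, the conductor-like model lowers the barrier by 0.2 kcal/mol; SMD lowers it by 0.6 kcal/mol: the first counts as about the same as in the gas phase. For toluene, the conductor-like model lowers the barrier by 0.1 kcal/mol; SMD lowers it by 0.4 kcal/mol: both count as about the same as in the gas phase. Acetonitrile and toluene leave the barrier about where the other does, 0.1 kcal/mol apart, both in the conductor-like model. By charge is meant the IAO charge. The labelled atoms are C2, C3, C4, C6, C7 and C8, the carbons of the chain as drawn, and at them C6-C4 forms, C7-C3 breaks, C8-C7 rises to a double bond, C3-C2 rises to a double bond, C6-C8 drops to a single bond and C2-C4 drops to a single bond. Signs aside, the labelled atoms bear about as much charge at the transition state as at the reactant end of the path. Of every 100 steps computed alike whose labelled atoms bear about as much charge, signs aside, at the transition state, acetonitrile in the conductor-like model lowers the barrier in 51, leaves it about the same in 33 and raises it in 16: this step is one of the 33 with about the same barrier; in SMD acetonitrile lowers this step's barrier. This step's gas-phase barrier is better taken from ωB97M-V/def2-TZVP, which on the same geometries gives 38.6 kcal/mol.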